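The question: in `C1C[N+:9]([O-:6])=[CH:5]C1.CC1(C)CC(C)(C)[C:1]1=[S:3]>>CC1(C)CC(C)(C)[C:1]12[O:6][N:9]1CCC[C@H:5]1[S:3]2`, which bonds have to be made and broken, and what is each molecule on the two sides?

The step drawn here, read from left to right, is a 1,3-dipolar cycloaddition of a nitrone to a thiocarbonyl group.

Two bonds have to be made: C5-S3, from the sulfur of the thiocarbonyl group to the carbon of the nitrone, and O6-C1, from the nitrone oxygen to the thiocarbonyl carbon. What has to be broken is the second bond of two double bonds: C5-N9 drops to a single bond, and S3-C1 drops to a single bond.

The left side holds two molecules. The nitrone `[O-:6][N+:9]1=[CH:5]CCC1` is a five-membered ring of N9, C5 and three methylene groups; C5 carries one hydrogen, N9 bears a formal positive charge and O6 a formal negative charge. The thiocarbonyl compound `CC1(C)CC(C)(C)[C:1]1=[S:3]` has C1 in a four-membered carbon ring, and each ring carbon bonded to C1 carries two methyl groups.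

The right side holds one molecule, `CC1(C)CC(C)(C)[C:1]12[O:6][N:9]1CCC[C@H:5]1[S:3]2`, with neutral formal charges throughout. Its new five-membered ring consists of C1, O6, N9, C5 and S3. C1 is a spiro centre, shared by the new ring and the four-membered carbon ring. The new ring also shares its N9-C5 edge with the five-membered ring of the nitrone, and C5 is drawn as a stereocentre.

The two reaction energies told here are taken between the separate, relaxed molecules of the two sides, as the product side's energy less the reactant side's; in this class two molecules become one; everything here is at B3LYP-D3(BJ)/def2-SVP in the gas phase, the geometries and harmonic frequencies too; free energies are for ideal gases at 298.15 K, each species at 1 atm. This step's reaction energy is -23.6 kcal/mol in electronic energy and -6.3 kcal/mol in free energy: a correction of +17.3 kcal/mol. Two molecules end as one, so free motion has turned into vibration: the entropy term alone comes to +15.1 kcal/mol; zero-point energy and thermal enthalpy make up the other +2.2 kcal/mol of the correction. Across all classes, over 22,021 computed steps in which two molecules become one (none larger than 28 non-hydrogen atoms), the corrections centre on a median of +18.1 kcal/mol, with four in five between +16.1 kcal/mol and +19.7 kcal/mol; for a similar step of a class not counted here: add 18.1 kcal/mol to its electronic reaction energy; margin 2.0 kcal/mol. The margin is too narrow for some kinds of joining, though, whose correction is only about 15 kcal/mol. Set apart as this class, 40 counted steps show a median correction of +16.9 kcal/mol, with +15.8 kcal/mol to +17.7 kcal/mol for four in five; the step told here stands inside that range. The class's rule gives a further step's reaction energy in free energy as its electronic reaction energy plus 16.9 kcal/mol, give or take 1.1 kcal/mol, that range's farthest reach from its median; it is the correction's spread that the margin measures: how accurate the reaction energy is at this level is another matter. On this step, by the count of molecules alone, -23.6 kcal/mol plus 18.1 kcal/mol gives -5.5 kcal/mol, 0.8 kcal/mol from the computed -6.3 kcal/mol: inside the count's margin of 2.0 kcal/mol. The class's rule on this step: -23.6 kcal/mol plus 16.9 kcal/mol gives -6.7 kcal/mol, 0.4 kcal/mol from the computed -6.3 kcal/mol, inside the class's margin of 1.1 kcal/mol; of the two the class's rule lands nearer.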